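I start with the drawing: `COC[NH2+:4][BH3-:6].c1cc(C[CH:3]=[O:7])co1>>COC[NH:4][BH2:6].c1cc(C[CH2:3][OH:7])co1`. On the left, N4 carries H4, a second hydrogen and a methoxymethyl group, and it is bonded to B6. N4 has a positive formal charge. B6 has a negative one, and it carries H6 and two further hydrogens. In the partner, C3 is double-bonded to O7. C3 also carries one hydrogen and a methylene group, and that methylene leads to a five-membered ring with one oxygen in it.

Now I count the changes. H4-O7 forms. H6-C3 forms. H4-N4 breaks. B6-H6 breaks. C3-O7 drops to a single bond. So H4 goes from nitrogen to oxygen, and H6 goes from boron to carbon.

As drawn, from left to right, this step is a transfer of two hydrogens from an amine borane to a carbonyl group.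

That settles the structures. Now the energy. How high is the barrier of this step? Is that one number or several? Where does each kind of energy place the same saddle point?

I fix my convention before I quote anything. Energies are given in electronic energy at ωB97M-V/def2-TZVP//B3LYP-D3(BJ)/def2-SVP in the gas phase and a barrier is counted from the separated molecules, unless something else is named.

I begin with the bare case. The calculation gives a barrier that comes to 3.1 kcal/mol above the separated molecules, in electronic energy at ωB97M-V/def2-TZVP//B3LYP-D3(BJ)/def2-SVP in the gas phase.

Next on my list comes the zero-point term. Here I get a barrier that comes to 3.2 kcal/mol above the separated molecules, in electronic energy with zero-point energy at ωB97M-V/def2-TZVP//B3LYP-D3(BJ)/def2-SVP in the gas phase. And as a shift? At B3LYP-D3(BJ)/def2-SVP in the gas phase, electronic energy with zero-point energy in place of electronic energy moves the barrier, counted from the separated molecules, by 0.1 kcal/mol: the two values count as about the same.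

Then enthalpy. The enthalpy of activation is the difference in enthalpy between the saddle point and the separated molecules. For this step I write down a barrier that comes to 2.3 kcal/mol above the separated molecules, in enthalpy at ωB97M-V/def2-TZVP//B3LYP-D3(BJ)/def2-SVP in the gas phase. And as a shift? At B3LYP-D3(BJ)/def2-SVP in the gas phase, enthalpy in place of electronic energy moves the barrier, counted from the separated molecules, by 0.8 kcal/mol: the two values count as about the same.

Free energy is next, in its plain harmonic form. The same saddle point now stands at a barrier that comes to 16.0 kcal/mol above the separated molecules, in free energy (harmonic, 1 atm) at ωB97M-V/def2-TZVP//B3LYP-D3(BJ)/def2-SVP in the gas phase. I want this one as a shift too. At B3LYP-D3(BJ)/def2-SVP in the gas phase, free energy (harmonic, 1 atm) in place of electronic energy raises the barrier, counted from the separated molecules, by 12.9 kcal/mol.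

Now I change the treatment of the low modes. I note a barrier that comes to 17.0 kcal/mol above the separated molecules, in free energy (low modes after Grimme, 1 atm) at ωB97M-V/def2-TZVP//B3LYP-D3(BJ)/def2-SVP in the gas phase. Once more as a shift: at B3LYP-D3(BJ)/def2-SVP in the gas phase, free energy (low modes after Grimme, 1 atm) in place of electronic energy raises the barrier, counted from the separated molecules, by 13.9 kcal/mol.

One setting remains, the standard state. I switch it and keep the harmonic treatment. That gives a barrier that comes to 14.1 kcal/mol above the separated molecules, in free energy (harmonic, 1 M) at ωB97M-V/def2-TZVP//B3LYP-D3(BJ)/def2-SVP in the gas phase. I go back to the low-mode treatment. Now I have a barrier that comes to 15.1 kcal/mol above the separated molecules, in free energy (low modes after Grimme, 1 M) at ωB97M-V/def2-TZVP//B3LYP-D3(BJ)/def2-SVP in the gas phase.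

Where does the step lead? The path ends with a reaction energy that comes to -21.9 kcal/mol between the minima at the two ends of the path, in electronic energy at ωB97M-V/def2-TZVP//B3LYP-D3(BJ)/def2-SVP in the gas phase. It also has a reaction energy that comes to -23.4 kcal/mol between the minima at the two ends of the path, in electronic energy at B3LYP-D3(BJ)/def2-SVP in the gas phase.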